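`C[N:6]=[N+:8]=[N-:7].COC(=O)OC[C:1]#[CH:9]>>COC(=O)OC[c:1]1[n:6](C)[n:8][n:7][cH:9]1`

`CC[N:6]=[N+:8]=[N-:7].COC(=O)OC[C:1]#[CH:9]>>CC[n:6]1[n:8][n:7][cH:9][c:1]1COC(=O)OC`

One class holds both reactions shown: taken from left to right as drawn, either one is a 1,3-dipolar cycloaddition of an azide to an alkyne.

One swap separates the two: the methyl member has a methyl group on N6, the ethyl member an ethyl group there. Left-hand side of the methyl member: methyl azide plus a terminal alkyne, whose C1 carries a methylene linked through oxygen to a methyl carbonate, and whose C9 is the alkyne end with its hydrogen. Left-hand side of the ethyl member: ethyl azide plus that same alkyne. Right-hand side of each: one molecule, a triazole with a five-membered ring of C1, N6, N8, N7 and C9. The right-hand side has two bonds that the left-hand side lacks: N6-C1 forms and N7-C9 forms, and these two close the ring. No bond between two atoms is gone as drawn; C1-C9, a triple bond on the left, is a ring bond on the right, and the azide chain N6, N8, N7 is now part of the ring. The changed group sits directly on N6, one of the atoms whose bonds change: on the left on the end nitrogen of the azide, on the right on the ring nitrogen bonded to C1. In the ethyl member its methylene carbon is on N6, and its terminal carbon lies two bonds from N6.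

For both members the reaction energy is taken between the separate, relaxed molecules of the two sides, right-hand side less left-hand side; neither the kind of energy nor the medium changes: each number is an electronic reaction energy in the gas phase; lower means more negative or less positive, and a lower member is named only where the two differ by more than 1.0 kcal/mol; the same structures, those optimised at B3LYP-D3(BJ)/def2-SVP, are used at both levels. At B3LYP/def2-SVP the reaction energy of the methyl member is -72.8 kcal/mol and that of the ethyl member -71.7 kcal/mol: the methyl member is lower in reaction energy by 1.1 kcal/mol. The reaction energies at B3LYP-D3(BJ)/def2-SVP are -79.1 kcal/mol (the methyl member) and -79.4 kcal/mol (the ethyl member), 0.3 kcal/mol from each other: no lower member is named. Subtracting the methyl member's reaction energy from the ethyl member's gives the energy of a formal exchange: the ethyl member's reaction forwards, the methyl member's backwards. On going from B3LYP/def2-SVP to B3LYP-D3(BJ)/def2-SVP the reaction energy of the methyl member shifts by -6.3 kcal/mol, the one of the ethyl member by -7.7 kcal/mol; with its sign, the difference is +1.1 kcal/mol before and -0.3 kcal/mol after the change, 1.4 kcal/mol apart. From 327 reactions of this class 420 pairs were formed and counted: the median sizes are 6.4 kcal/mol for the shift of a reaction energy and 0.5 kcal/mol for the change of a difference; in eight pairs out of ten the change stays at 1.0 kcal/mol or less; a lower member can be named at B3LYP/def2-SVP in 267 pairs: at B3LYP-D3(BJ)/def2-SVP the same member is lower in 229, the other in 3, and the call is too close in 35; that count includes this pair. If the pair is a new one of this class, estimate the difference at B3LYP-D3(BJ)/def2-SVP by the one at B3LYP/def2-SVP; eight times out of ten the two lie within 1.0 kcal/mol; the lower member stays the lower in 229 of 267 pairs that can be ranked; the 0.5 kcal/mol of a difference compares with 6.4 kcal/mol for a reaction energy on its own: at least double; agreement between the two settings is counted; the accuracy of either level is a separate matter. In this pair the difference changes by 1.4 kcal/mol, outside the rule's 1.0 kcal/mol; at B3LYP/def2-SVP the lower reaction energy belongs to the methyl member; at B3LYP-D3(BJ)/def2-SVP the call is too close.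

How often such an estimate holds was counted on some computed cases of the class; for further cases it may hold less often.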